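Start with who sits where on the reacting atoms, straight off the drawing: `C[Se@:1](=[O:6])[C@:8](C)(CCC1CC1)[CH3:2]>>C[Se:1][OH:6].C[C:8](CCC1CC1)=[CH2:2]`. As drawn, from left to right, this step is a selenoxide syn elimination. Se1 carries a methyl group, O6 through a double bond, and C8. C8 is bonded to Se1, to C2, to a second methyl group and to a chain of two methylene units. C2 is itself a methyl carbon, and H2 is one of its three hydrogens. The chain ends in a cyclopropyl group, a three-membered ring as drawn. Now the bond changes. H2 passes from C2 to O6: H2-C2 breaks and H2-O6 forms. C8-Se1 breaks as well, which splits the molecule in two. C2-C8 rises to a double bond. One product is a selenenic acid: Se1 bonded to a methyl group and singly to O6, with the former H2 on O6. The other is an alkene: C2 is now a terminal methylene, and C8 carries the double bond, the remaining methyl group and the chain. As its zero a barrier has the reactant at its lowest located minimum; the level is B3LYP-D3(BJ)/def2-SVP throughout, and the kind of energy is electronic; the geometries are those optimised in the gas phase, and a solvent model enters by single-point energies on them. For this step the calculation gives a barrier of 16.6 kcal/mol in the gas phase and of 18.7 kcal/mol in a conductor-like polarizable continuum model of acetonitrile, and the shift is +2.1 kcal/mol. With 134 steps of this class counted, the shift of the barrier has +2.1 kcal/mol as its median and +0.8 kcal/mol to +3.0 kcal/mol as the span of eight in ten; this step belongs to those counted and lies within that span. Turning to a further step of this class, the barrier in the conductor-like model of acetonitrile is estimated as the one in the gas phase plus 2.1 kcal/mol, in most cases within 1.3 kcal/mol, the span's greatest distance from the median; no error of a continuum model is in that margin, only the spread of the shift; the margin of this class is larger than half of its median shift (1.3 kcal/mol against 2.1 kcal/mol): in eight of ten counted steps the barrier shifts the same way, by +0.8 kcal/mol at one end and +3.0 kcal/mol at the other. For the step at hand, 16.6 kcal/mol plus 2.1 kcal/mol gives 18.7 kcal/mol, the very value computed in the conductor-like model of acetonitrile, to the tenth; had nothing been added, 2.1 kcal/mol would lie between the two.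

How often such an estimate holds was counted on some computed cases of the class; for further cases it may hold less often.

On the same geometries the more reliable ωB97M-V/def2-TZVP gives this step a gas-phase barrier of 24.7 kcal/mol.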